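In `N#C[C:2]1=[C:4](c2ccc(Br)cc2)[C@H:1]2O[C@@H:3]1[CH:6]=[CH:7]2>>N#C[c:2]1[c:4](-c2ccc(Br)cc2)[cH:1]o[cH:3]1.[CH:7]#[CH:6]` two bonds have to break, C1-C7 and C3-C6, and no new bond forms anywhere; every other change at the labelled atoms is a change of bond order. The reactant `N#C[C:2]1=[C:4](c2ccc(Br)cc2)[C@@H:1]2[CH:7]=[CH:6][C@H:3]1O2` is a bicycle. Its six-membered carbocycle runs through C1, C4, C2, C3, C6 and C7, and one oxygen atom bridges C1 and C3, the two bridgehead carbons, each of which carries one hydrogen. That oxygen bridge also closes two five-membered rings, each holding C1, C3 and the oxygen: one runs through C4 and C2, the other through C6 and C7. The carbocycle holds two double bonds, C4-C2 and C6-C7. C2 bears the cyano group and C4 the bromophenyl group, so both substituents stand on the one double bond, while C6-C7 has one hydrogen on each carbon.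

Cutting C1-C7 and C3-C6 removes the two-carbon unit from the bicycle. That unit leaves as acetylene, `[CH:7]#[CH:6]`, and C6-C7, a double bond as drawn in the reactant, ends as a triple bond. What stays behind is the five-membered ring through C1, C4, C2, C3 and the oxygen, which is now the furan `N#C[c:2]1[cH:3]o[cH:1][c:4]1-c1ccc(Br)cc1`. In that ring C1-C4 rises to a double bond, C2-C3 rises to a double bond, and C4-C2 drops to a single bond. The bonds from the oxygen to C1 and C3 stand on both sides of the arrow, and the cyano and bromophenyl groups stay on their carbons. Read from right to left, the arrow is the addition of acetylene across C1 and C3 of the furan, so the step as drawn is a retro-Diels-Alder reaction. One molecule gives two.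

How high does the path climb between these structures?

Energies are electronic, at B3LYP-D3(BJ)/def2-SVP; the barrier is counted from the minimum at the reactant end of the path; each number in a solvent rests on single points at the gas-phase geometries and is set against the gas phase; 0.5 kcal/mol or less counts as about the same. For this fragmentation the calculation gives a barrier of 39.8 kcal/mol in the gas phase. In acetonitrile the conductor-like model lowers the barrier by 0.2 kcal/mol and SMD raises it by 1.1 kcal/mol: the first counts as about the same as in the gas phase. In toluene the conductor-like model lowers the barrier by 0.1 kcal/mol and SMD raises it by 1.6 kcal/mol: the first counts as about the same as in the gas phase. Acetonitrile and toluene leave the barrier about where the other does, 0.1 kcal/mol apart, both in the conductor-like model. Charges are IAO charges. The labelled atoms are six carbons as drawn, the bridgeheads C1 and C3, the substituted alkene carbons C2 and C4, and the unsubstituted alkene carbons C6 and C7: C1-C7 and C3-C6 break at them, C1-C4, C2-C3 and C6-C7 gain bond order, and C4-C2 drops to a single bond. Signs aside, the labelled atoms bear about as much charge at the transition state as at the reactant end of the path. In every 100 steps computed alike whose labelled atoms bear about as much charge, signs aside, at the transition state, acetonitrile in the conductor-like model lowers the barrier in 46, raises it in 18 and leaves it about the same in 36: this step belongs to the 36 with about the same barrier; in SMD acetonitrile raises this step's barrier.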